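For `FC(F)(F)c1ccc(-[n:4]2[n:1][cH:5][n:7][n:3]2)cc1` and `C[n:4]1[n:1][cH:5][n:7][n:3]1`, which differ in one group on N4 and in nothing else, how high is the barrier to losing dinitrogen, and what does each transition state look like?

With labels, the 4-(trifluoromethyl)phenyl member reacts as `FC(F)(F)c1ccc(-[n:4]2[n:1][cH:5][n:7][n:3]2)cc1>>FC(F)(F)c1ccc([N-:4][N+:1]#[CH:5])cc1.[N:7]#[N:3]`. The methyl member starts from `C[n:4]1[n:1][cH:5][n:7][n:3]1` and ends in `C[N-:4][N+:1]#[CH:5]` and dinitrogen. Each reactant holds a five-membered ring of four nitrogens and one carbon. N4 carries the varied group and is bonded to N1 and N3 inside the ring. C5 carries a hydrogen and sits between N1 and N7. Two bonds break in the same step, N4-N3 and C5-N7, and N3 and N7 leave as dinitrogen. The varied group sits directly on an atom that loses a bond. In the drawn product N1 and C5 share a triple bond, N1 bears a formal positive charge, N4 bears a formal negative charge, and the varied group stays on N4.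

From the structures, the forecaster reasoned that negative charge would build up on N4 as N4-N3 stretched. It argued that a methyl group could not spread that charge. An aryl ring on N4 should take that density into its pi system. The trifluoromethyl group in the para position should pull further in the same direction. The forecaster concluded that the 4-(trifluoromethyl)phenyl member would have the lower barrier, and it guessed the size of that gap.

Throughout, the level is ωB97M-V/def2-TZVP//B3LYP-D3(BJ)/def2-SVP in the gas phase, the energies are given in electronic energy and a barrier is counted from the reactant at its lowest located minimum, unless something else is named. The blind forecast that the 4-(trifluoromethyl)phenyl member would have the lower barrier holds: the barrier in electronic energy above the reactant at its lowest located minimum at ωB97M-V/def2-TZVP//B3LYP-D3(BJ)/def2-SVP in the gas phase for the 4-(trifluoromethyl)phenyl member, 46.8 kcal/mol, is lower than that for the methyl member, 52.8 kcal/mol. In the calculation, the barrier in electronic energy above the reactant at its lowest located minimum at ωB97M-V/def2-TZVP//B3LYP-D3(BJ)/def2-SVP in the gas phase of the methyl member lies 6.0 kcal/mol above that of the 4-(trifluoromethyl)phenyl member. On the size of that gap, the blind forecast of 3.0 kcal/mol for the gap by which the 4-(trifluoromethyl)phenyl member would lie below the other, both barriers taken in electronic energy above the reactant at its lowest located minimum at ωB97M-V/def2-TZVP//B3LYP-D3(BJ)/def2-SVP in the gas phase, came out 3.0 kcal/mol too small.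

The bond to ask about next at the transition state is N4-N3, at the varied group, and then C5-N7. By bond order is meant the Wiberg bond order in the IAO basis, at B3LYP-D3(BJ)/def2-SVP. For these two bonds, the two members are about the same in the mean share of their change in bond order that the two breaking bonds have made, the share of its change in bond order that C5-N7 has made, the share of its change in bond order that N4-N3 has made and the synchronicity, all at the transition state. Along the path, the transition state is late in both members.

Turning to where the step ends, the reaction energy in electronic energy between the separate, relaxed molecules of the two sides at ωB97M-V/def2-TZVP//B3LYP-D3(BJ)/def2-SVP in the gas phase for the methyl member, 26.7 kcal/mol, is higher than that for the 4-(trifluoromethyl)phenyl member, 20.8 kcal/mol. A second level of theory completes the comparison: the barrier in electronic energy above the reactant at its lowest located minimum at B3LYP-D3(BJ)/def2-SVP in the gas phase for the methyl member, 45.8 kcal/mol, is higher than that for the 4-(trifluoromethyl)phenyl member, 39.3 kcal/mol.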